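Opening thought on the drawing: the two ends of one molecule meet the two ends of the other, `CC(C)(C)[CH:3]=[N+:4]=[N-:6].[CH:8]#[CH:7]>>CC(C)(C)[C@@H:3]1[N:4]=[N:6][CH:7]=[CH:8]1`.

The step drawn here, read from left to right, is a 1,3-dipolar cycloaddition of a diazo compound to an alkyne.

Partner A is `CC(C)(C)[CH:3]=[N+:4]=[N-:6]`, which bears C3, N4 and N6, and partner B is `[CH:8]#[CH:7]`, which bears C7 and C8.

C3 bears one hydrogen and the tert-butyl group, and it is joined to N4. The two bonds that form are C3-C8 and N6-C7, so a ring of five atoms closes. C3-N4 drops to a single bond, which leaves C3 as a ring carbon with four single bonds. The product keeps a double bond between C7 and C8 and another between N4 and N6. The plus charge on N4 and the minus charge on N6 of the drawing are gone.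

The forecaster reasoned that C3 is the nucleophilic end of partner A, and it thought that N6 is the less nucleophilic end. It reasoned that partner B has two like carbons and so adds no lopsidedness of its own. The forecaster concluded that C3-C8 should be the shorter of the two forming bonds at the transition state. Both forming bonds were expected to be still long at that point.

The forecaster argued that acetylene is a poor partner that must bend away from a straight line, and it reasoned that this bending should cost energy. The forecaster expected the meeting of two molecules to add an entropy cost to the free energy. The forecaster reasoned that trading two pi bonds for two sigma bonds should release much energy, and it concluded that the transition state should come early.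

Now to the calculation. The saddle point between the two sides carries a single imaginary frequency of 448i cm-1, and along the path the bonds change in one stage.

Take the carbon-carbon contact. The optimised structure has a C3-C8 distance of 2.26 Å at the transition state. The forecast of 2.25 Å for C3-C8 was 0.01 Å too short, which counts as a hit.

At the nitrogen end, the computed geometry has an N6-C7 distance of 2.35 Å. The forecast of 2.45 Å for N6-C7 was 0.10 Å too long, which counts as a hit.

Next, the cost of getting over the top. Unless something else is named, barriers are counted from the separated molecules and given in free energy (low modes after Grimme, 1 M), in the gas phase, at ωB97X-D/def2-TZVP//B3LYP-D3(BJ)/def2-SVP. The climb comes out as a barrier of 24.4 kcal/mol in free energy (low modes after Grimme, 1 M) above the separated molecules at ωB97X-D/def2-TZVP//B3LYP-D3(BJ)/def2-SVP in the gas phase. The blind forecast of 27.0 kcal/mol for the barrier in free energy (low modes after Grimme, 1 M) above the separated molecules at ωB97X-D/def2-TZVP//B3LYP-D3(BJ)/def2-SVP in the gas phase was 2.6 kcal/mol too high.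

For the whole step, read from left to right, the balance is a reaction energy of -44.2 kcal/mol in free energy (low modes after Grimme, 1 M) between the separate, relaxed molecules of the two sides at ωB97X-D/def2-TZVP//B3LYP-D3(BJ)/def2-SVP in the gas phase.

That leaves the question of how far the bonds have come at the top. The bond orders are of Wiberg's kind, in the IAO basis and the charges are IAO charges, at B3LYP-D3(BJ)/def2-SVP. The saddle point has C3-C8 with a bond order of 0.31 at the transition state and N6-C7 with a bond order of 0.25. The bonds of the two starting molecules stand at C3-N4 with a bond order of 1.31, C8-C7 with a bond order of 2.65 and N4-N6 with a bond order of 2.28. Between the partners, partner A has given up 0.11 e of charge at the transition state, and partner B has taken up 0.11 e of charge at the transition state.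

The two new bonds settle at a C3-C8 distance of 1.49 Å at the product end of the path and an N6-C7 distance of 1.43 Å. Set against the product bonds, C3-C8 has covered 30% of the way to its product bond order at the transition state, and N6-C7 has covered 22% of the way to its product bond order. On average the two forming bonds stand at 26% of their change in bond order. The blind forecast that the transition state would be early holds: this is an early transition state.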